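What barrier does the calculation give for the step `Fc1cc(F)cc(-c2cccc[n:2]2)c1.[CH2:1]1[O:4][O:8]1>>Fc1cc(F)cc(-c2cccc[n+:2]2[O-:4])c1.[CH2:1]=[O:8]`, and what does it carry over to a next step of its class? The reacting atom of `Fc1cc(F)cc(-c2cccc[n:2]2)c1` is the ring nitrogen N2, which carries no substituent and has two ring carbons as neighbours. One of these neighbours bears a hydrogen; the other bears a phenyl ring with two fluorine atoms, both meta to the bond that joins the two rings. In `[CH2:1]1[O:4][O:8]1`, a three-membered ring, the methylene carbon C1 is bonded to O4 and to O8, and O4 and O8 are bonded to each other. As drawn, from left to right, this step is an oxidation of a pyridine at nitrogen to its N-oxide by a dioxirane. The oxygen O4 is the atom transferred to nitrogen. N2-O4 forms, while O4-O8 and O4-C1 break. O8-C1 rises to a double bond, which gives `C=O`, formaldehyde. New in `[O-:4][n+:2]1ccccc1-c1cc(F)cc(F)c1` are a positive formal charge on N2 and a negative formal charge on O4, whose only neighbour is now N2. On geometries from B3LYP-D3(BJ)/def2-SVP throughout: electronic energies in the gas phase, with barriers from the separated molecules. Between B3LYP-D3(BJ)/def2-SVP and B3LYP-D3(BJ)/def2-TZVP this step's barrier moves by +0.9 kcal/mol: from 10.7 kcal/mol to 11.6 kcal/mol. In its class the 33 steps computed alike have a median move of +0.9 kcal/mol; eight of ten are found in the span from +0.2 kcal/mol to +2.2 kcal/mol: this step lies inside that span. The allowance is larger than the size of the class's median move, +0.9 kcal/mol, and carries more weight; what carries over to a next step computed alike is the barrier at B3LYP-D3(BJ)/def2-SVP plus the class's median, with an allowance of 1.3 kcal/mol, as an estimate of the barrier at B3LYP-D3(BJ)/def2-TZVP: for eight of ten or more of the counted steps the allowance was enough. With no median added, this step's two barriers, 10.7 kcal/mol and 11.6 kcal/mol, are 0.9 kcal/mol apart; after the median is added the sum, 11.6 kcal/mol, stands 0.0 kcal/mol away, within the allowance. This step is one of the 33 steps counted.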